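`[CH2:8]=[NH+:6][CH2-:1].Fc1c(F)c(F)c([C:3]#[CH:2])c(F)c1F>>Fc1c(F)c(F)c([C:3]2=[CH:2][CH2:8][NH:6][CH2:1]2)c(F)c1F`

`[CH2:8]=[NH+:6][CH2-:1].COc1cccc([C:3]#[CH:2])c1>>COc1cccc([C:3]2=[CH:2][CH2:8][NH:6][CH2:1]2)c1`

Taken from left to right as drawn, each of the two reactions is a 1,3-dipolar cycloaddition of an azomethine ylide to an alkyne.

Both reactions have the same ylide on the left-hand side, `[CH2:8]=[NH+:6][CH2-:1]`: C8 is double-bonded to N6, N6 carries the positive formal charge, and C1 carries the negative one. Its partner on that side is a terminal alkyne with a triple bond between C2 and C3, `Fc1c(F)c(F)c([C:3]#[CH:2])c(F)c1F` in the pentafluorophenyl member and `COc1cccc([C:3]#[CH:2])c1` in the 3-methoxyphenyl member. The right-hand side of each reaction holds one neutral molecule, `Fc1c(F)c(F)c([C:3]2=[CH:2][CH2:8][NH:6][CH2:1]2)c(F)c1F` in the pentafluorophenyl member and `COc1cccc([C:3]2=[CH:2][CH2:8][NH:6][CH2:1]2)c1` in the 3-methoxyphenyl member. Its ring has five atoms: C1, N6, C8, C2 and C3. In both reactions the right-hand side has two bonds that the left-hand side lacks, as C8-C2 and C1-C3 form. C8-N6 drops to a single bond, C2-C3 drops to a double bond, and both formal charges are gone. The one group that is changed stands on C3, itself an atom whose bonds change: on the left-hand side C3 is an alkyne carbon, and on the right-hand side it is a ring atom of the C2-C3 double bond. In the pentafluorophenyl group, five fluorine atoms occupy the ring positions, two of them on the ring carbons next to the carbon bonded to C3. In the 3-methoxyphenyl group, the methoxy oxygen stands further off, on a ring carbon two bonds from the carbon bonded to C3.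

Right-hand side less left-hand side, taken between the separate, relaxed molecules of the two sides: that is either member's reaction energy; lower means more negative or less positive, and a lower member is named only where the two differ by more than 1.0 kcal/mol; the structures of reactants and products were optimised once, at B3LYP-D3(BJ)/def2-SVP, and both levels use them; neither the kind of energy nor the medium changes: each number is an electronic reaction energy in the gas phase.

The pentafluorophenyl member has a reaction energy of -79.0 kcal/mol at B3LYP/def2-SVP, the 3-methoxyphenyl member one of -76.8 kcal/mol; the pentafluorophenyl member's reaction energy is the lower of the two, by 2.2 kcal/mol.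

At B3LYP-D3(BJ)/def2-SVP the reaction energy of the pentafluorophenyl member is -85.2 kcal/mol and that of the 3-methoxyphenyl member -83.1 kcal/mol, so that the pentafluorophenyl member lies 2.1 kcal/mol lower.

The difference, the 3-methoxyphenyl member's reaction energy less the pentafluorophenyl member's, is what a formal exchange would cost or give: the 3-methoxyphenyl member's reaction forwards together with the pentafluorophenyl member's backwards.

The pentafluorophenyl member's reaction energy shifts by -6.2 kcal/mol between B3LYP/def2-SVP and B3LYP-D3(BJ)/def2-SVP; the 3-methoxyphenyl member's shifts by -6.3 kcal/mol: the difference goes from +2.2 kcal/mol to +2.1 kcal/mol, a change of 0.1 kcal/mol.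

For this class the count runs over 876 pairs, which draw on 582 reactions: the median shift of a reaction energy is 7.5 kcal/mol in size, the median change of a difference 0.6 kcal/mol; eight in ten differences change by 1.2 kcal/mol or less; 784 pairs can be ranked at B3LYP/def2-SVP, and at B3LYP-D3(BJ)/def2-SVP the ranking is unchanged in 755, reversed in none and lost, as too close, in 29; this pair is one of the pairs counted for the class.

If a further pair from the class is to be judged, take the difference at B3LYP-D3(BJ)/def2-SVP to be its value at B3LYP/def2-SVP: within 1.2 kcal/mol of that value eight times out of ten; the ranking is kept in 755 of 784 ranked pairs; one reaction energy alone shifts by 7.5 kcal/mol in the median, at least double the 0.6 kcal/mol of a difference; the accuracy of either level is not what these counts test.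

This pair: a change of 0.1 kcal/mol in the difference, within the 1.2 kcal/mol that covers eight pairs in ten; at B3LYP/def2-SVP as at B3LYP-D3(BJ)/def2-SVP, the lower reaction energy belongs to the pentafluorophenyl member.

How often such an estimate holds was counted on some computed cases of the class; for further cases it may hold less often.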